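Problem. Take the rearrangement `N/[C:1](O)=[C:4](\N)[CH2:3][C:2](=O)O>>N[C:1](O)([C:2](=O)O)[C:4](N)=[CH2:3]`. How high is the barrier, and how long are the forming bond C2-C1 and the breaking bond C3-C2 at the transition state? Unless something else is named, an energy here is an electronic energy at B3LYP-D3/TZVP in the gas phase, and a barrier is counted from the reactant as the data set optimised it on its own. The energies are the RGD1 data set's own, at B3LYP-D3/TZVP; the set assigned the saddle point to this reaction with a trained classifier and reports no path followed from it at a DFT level; bond orders and charges are ours, at B3LYP-D3(BJ)/def2-SVP on the data set's geometries.

Solution. Read the structures before anything else. In the reactant, C1 carries an amino group and a hydroxyl group and is double-bonded to C4. C4 carries its own amino group and the methylene carbon C3, and C3 holds the carboxylic acid carbon C2. In the product, the acid group stands on C1, which now has four single bonds, and C3 is a terminal methylene carbon double-bonded to C4. The heteroatom substituents stay where they were, and no hydrogen changes place.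

That fixes the bond list. C2-C1 forms and C3-C2 breaks. C3-C4 rises to a double bond, and C1-C4 drops to a single bond. The acid carbon changes partners across a three-carbon unit, so the reacting atoms C1, C4, C3 and C2 make a ring of four atoms at the saddle point.

What does C2 look like there: how long are its two changing bonds? The calculation gives 1.68 Å for C2-C1 and 1.69 Å for C3-C2 at the transition state. Set side by side, C2-C1 at the transition state, 1.68 Å, and C3-C2, 1.69 Å, are about the same.

Do the lengths tell the whole story of how much each bond has changed? For that I need bond orders, with the convention noted for later: charges are IAO charges and bond orders are Wiberg bond orders in the IAO basis, at B3LYP-D3(BJ)/def2-SVP on the data set's geometries. The calculation gives C2-C1 with a bond order of 0.72 at the transition state and C3-C2 with a bond order of 0.74. As shares of each bond's own change, C2-C1 stands at 80% of its change in bond order, and C3-C2 stands at 24% of its change in bond order. The verdict on the pair: at the transition state, C2-C1 is further along than C3-C2. What about the three-carbon backbone? The saddle point has C3-C4 with a bond order of 1.08 at the transition state and C1-C4 with a bond order of 0.97.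

Where does the saddle point stand overall? By the averaged measure, the two forming and breaking bonds have made 52% of their change in bond order on average, and the saddle point is central.

Now the main question: what does a four-membered arrangement with a migrating carbon cost? The calculation gives a barrier of 53.7 kcal/mol in electronic energy at B3LYP-D3/TZVP in the gas phase (above the reactant as the data set optimised it on its own). How do the two sides compare in energy? The calculation gives a reaction energy of 8.6 kcal/mol in electronic energy at B3LYP-D3/TZVP in the gas phase (between the molecules of the two sides, each as the data set optimised it on its own). For the back reaction it gives a reverse barrier of 45.1 kcal/mol in electronic energy at B3LYP-D3/TZVP in the gas phase (above the product as the data set optimised it on its own).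

The answer: a barrier of 53.7 kcal/mol in electronic energy at B3LYP-D3/TZVP in the gas phase (above the reactant as the data set optimised it on its own); C2-C1 at 1.68 Å and C3-C2 at 1.69 Å at the transition state.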